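The forecaster could see the two drawn reactants, the drawn product, the bonds that change and the method to be used; no energy, length or charge was in view. The reaction is `[H]/[N:4]=[N:7]\OC.C[NH:8]C>>CO[NH:7][NH:4][N:8](C)C`. For names, partner A is `C[NH:8]C`, which bears H8 and N8, and partner B is `[H]/[N:4]=[N:7]\OC`, which bears N4 and N7. Read off the drawing, N8-N4 forms and N7-H8 forms, while N8-H8 breaks. The double bond N7-N4 drops to a single bond in the product. N7 carries the methoxy group, N4 carries a hydrogen of its own, and N8 carries two methyl groups. The product is a chain of three nitrogen atoms, in which N4 stands in the middle.

From the structures one would expect a ring-shaped transition state in which H8 crosses from N8 to N7 while N8 attaches to N4. The forecaster reasoned that the hydrogen would have to travel on a bent line inside a small ring. It reasoned also that the lone pairs of the two approaching nitrogen atoms would repel each other. An addition of this kind without a catalyst was therefore expected to be costly. The forecaster thought that the methoxy group would feed electron density into the double bond, and that this would make N4 a weaker target for N8. The forecaster argued, mistakenly, that the same donation would make N7 a better receiver of H8; such donation enriches the far nitrogen, N4, rather than N7. The methyl groups on N8 were expected to make it somewhat more nucleophilic. Weighing these effects, the forecaster concluded on its value for the barrier.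

On geometry, the forecaster assumed that the attack of N8 on N4 would run in front of the hydrogen transfer, so that the new nitrogen-nitrogen contact should already be close to bonding distance. The forecaster pictured H8 between its two nitrogen atoms, and it reasoned that H8 would sit a little closer to N8 than to N7. With the new bonds partly made and the old ones partly undone, the transition state was expected to be central.

The optimised saddle point has its reacting atoms N8, H8, N7 and N4 in a ring of four atoms. The heavy-atom contact comes first in the account: the structure shows N8-N4 measuring 1.57 Å at the transition state, set beside N8-N4 measuring 1.41 Å at the product end of the path. The blind forecast of 1.80 Å for N8-N4 at the transition state came out 0.23 Å too long. The migrating hydrogen is the next question. In the calculation it is found with N8-H8 measuring 1.23 Å and N7-H8 measuring 1.49 Å. For the distance to the receiving nitrogen, the forecast of 1.35 Å for N7-H8 came out 0.14 Å too short, which counts as a hit.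

How far each bond has come needs a definition: by bond order is meant the Wiberg bond order in the IAO basis, by charge the IAO charge, at B3LYP-D3(BJ)/def2-SVP. On that scale N8-N4 stands at 84% of its change in bond order at the transition state, and N8-H8 stands at 40% of its change in bond order. For the bond to the receiving nitrogen, N7-H8 stands at 38% of its change in bond order. Over the whole set, on average the three forming and breaking bonds stand at 54% of their change in bond order. As to the place of the saddle point on the path, the blind forecast that the transition state would be central holds: the transition state is central.

The movement of electrons between the molecules can be followed on the same footing, and partner A has given up 0.47 e of charge at the transition state. On the attacking nitrogen the analysis finds -0.36 e on N8 at the reactant end of the path and -0.09 e on N8 at the transition state. The methoxy-bearing nitrogen carries 0.06 e on N7 at the reactant end of the path and -0.30 e on N7 at the transition state.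

What remains is the height of the saddle point. For the energies, the level is M06-2X/def2-TZVP//B3LYP-D3(BJ)/def2-SVP in the gas phase and the energies are given in electronic energy, unless something else is named; a barrier is counted from the separated molecules. The computed climb amounts to a barrier of 61.7 kcal/mol in electronic energy above the separated molecules at M06-2X/def2-TZVP//B3LYP-D3(BJ)/def2-SVP in the gas phase. The blind forecast of 33.0 kcal/mol for the barrier in electronic energy above the separated molecules at M06-2X/def2-TZVP//B3LYP-D3(BJ)/def2-SVP in the gas phase came out 28.7 kcal/mol too low.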